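The reactant `COC[C:6]1=[CH:9][CH:1]=[CH:3]C[CH2:7]1` is a six-membered carbon ring that holds a conjugated diene. C6 carries the methoxymethyl group and is double-bonded to C9; C9 is joined to C1, and C1 is double-bonded to C3. The two remaining ring atoms are saturated. One of them is C7, which stands next to C6 and bears H7. The other is an unlabelled methylene group, which links C7 to C3.

In the product `COC[C:6]1=[CH:7]C[CH2:3][CH:1]=[CH:9]1` the same hydrogen sits on C3. So H7-C7 breaks and H7-C3 forms. The double bonds are redrawn around the ring. C7-C6 rises to a double bond and C9-C1 rises to a double bond. C6-C9 drops to a single bond and C1-C3 drops to a single bond. The methoxymethyl group stays on C6 throughout, and the ether oxygen takes no part in the bonds that change. The diene has moved round the ring, and the substituted carbon is no longer one of its ends.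

Several things are open. Does the hydrogen leave C7 and then arrive at C3, or do the two events run side by side? Where on the path does the transition state lie? How high is it?

Two conventions are needed for what comes next. For the bonds, bond orders are Wiberg bond orders in the IAO basis. For the heights, energies are given in electronic energy at B3LYP-D3(BJ)/def2-SVP in the gas phase, unless something else is named, and a barrier is counted from the minimum at the reactant end of the path.

The place to begin is close to the reactant end, and the thing to look at is H7 between its two carbon atoms. In the calculation, at 8% of the stretch of the path in which the bonds change the electronic energy at B3LYP-D3(BJ)/def2-SVP in the gas phase is 21.1 kcal/mol above the minimum at the reactant end of the path, with H7-C3 at 1.99 Å (bond order 0.05), H7-C7 at 1.13 Å (0.85).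

Next comes the top of the path, where the question is how H7 is shared between C7 and C3. According to the computed path, the transition state comes at 50% of the stretch of the path in which the bonds change. There, at 50% of the stretch of the path in which the bonds change the electronic energy at B3LYP-D3(BJ)/def2-SVP in the gas phase is 44.2 kcal/mol above the minimum at the reactant end of the path, with H7-C3 at 1.51 Å (bond order 0.44), H7-C7 at 1.53 Å (0.43).

How does that placement read when it is judged by the bonds themselves? By that measure, judged by how far the bond changes have come, the transition state is central.

Is there any pause on the way, any stretch in which one part of the change is finished and another still waits? As for the form of the profile, the path has a single stage.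

The height of the top is then the quantity to state. The path's own level yields a 44.2 kcal/mol barrier in electronic energy above the minimum at the reactant end of the path at B3LYP-D3(BJ)/def2-SVP in the gas phase. A single-point energy on the same geometries leads to a 45.5 kcal/mol barrier in electronic energy above the minimum at the reactant end of the path at ωB97M-V/def2-TZVP//B3LYP-D3(BJ)/def2-SVP in the gas phase.

That leaves the question of sequence for the two bonds to H7. For the breaking bond, H7-C7 is half changed at 48% of the stretch of the path in which the bonds change. For the forming bond, H7-C3 is half changed at 52% of that stretch. On the order of the two, the finding of the calculation is that along the path H7-C7 and H7-C3 change together.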